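Notes to self on one saddle point, `O=[C:1]=[CH:9]Cl.CC(Cl)=[C:5]=[O:6]>>C/C(Cl)=[C:5]1/[C@H:9](Cl)[C:1](=O)[O:6]1`.

Start with the drawn structures. In `O=[C:1]=[CH:9]Cl`, C9 carries a chlorine and a hydrogen and is doubly bonded to C1, and C1 has a second double bond to an oxygen. That oxygen stays a carbonyl oxygen in the product. In `CC(Cl)=[C:5]=[O:6]`, C5 is doubly bonded to O6 on one side and, on the other, to a carbon that bears a chlorine and a methyl group. In `C/C(Cl)=[C:5]1/[C@H:9](Cl)[C:1](=O)[O:6]1`, C9-C5 is a new bond and C1-O6 is a new bond. C9-C1 drops to a single bond, and C5-O6 drops to a single bond too. The carbon with the methyl group stays outside the ring, double-bonded to C5, and C9 keeps its chlorine. The product ring has four members: three carbons and one oxygen.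

As drawn, from left to right, this step is a [2+2] cycloaddition of two ketenes to a 4-alkylidene beta-lactone (the diketene type).

The saddle point and the minima on both sides were optimised at B3LYP-D3(BJ)/def2-SVP, and every other level here is a single point on those geometries. The level is B3LYP-D3(BJ)/def2-SVP in the gas phase and the energies are given in electronic energy, unless something else is named; a barrier is counted from the separated molecules.

Three questions for this one saddle point. What does going to each other level do to the barrier? How high is the barrier at each level? And where does the reaction energy stand at each?

Order by name: the level that shares its opening letters with the geometry's own, then the two that share a name with each other. Shifts come ahead of barriers.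

Set against B3LYP-D3(BJ)/def2-SVP, B3LYP/6-31G(d)//B3LYP-D3(BJ)/def2-SVP raises the barrier, counted from the separated molecules, by 4.9 kcal/mol, both in electronic energy in the gas phase. Now the pair with the common name, one basis set and then the other. Set against B3LYP-D3(BJ)/def2-SVP, ωB97X-D/6-311+G(d,p)//B3LYP-D3(BJ)/def2-SVP raises the barrier, counted from the separated molecules, by 4.0 kcal/mol, both in electronic energy in the gas phase. For the second of the pair, set against B3LYP-D3(BJ)/def2-SVP, ωB97X-D/def2-TZVP//B3LYP-D3(BJ)/def2-SVP raises the barrier, counted from the separated molecules, by 4.8 kcal/mol, both in electronic energy in the gas phase.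

Now the barriers themselves, in the same order, with the geometry's own level at the head. The calculation gives a barrier of 13.7 kcal/mol in electronic energy above the separated molecules at B3LYP-D3(BJ)/def2-SVP in the gas phase. Next comes a barrier of 18.6 kcal/mol in electronic energy above the separated molecules at B3LYP/6-31G(d)//B3LYP-D3(BJ)/def2-SVP in the gas phase. The first of the pair has a barrier of 17.7 kcal/mol in electronic energy above the separated molecules at ωB97X-D/6-311+G(d,p)//B3LYP-D3(BJ)/def2-SVP in the gas phase. The second of the pair closes the list with a barrier of 18.4 kcal/mol in electronic energy above the separated molecules at ωB97X-D/def2-TZVP//B3LYP-D3(BJ)/def2-SVP in the gas phase.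

Last question: what lies between the two sides of the step, level by level? The geometry's own level has a -39.9 kcal/mol reaction energy in electronic energy between the separate, relaxed molecules of the two sides at B3LYP-D3(BJ)/def2-SVP in the gas phase. Next stands a -36.6 kcal/mol reaction energy in electronic energy between the separate, relaxed molecules of the two sides at B3LYP/6-31G(d)//B3LYP-D3(BJ)/def2-SVP in the gas phase. The pair opens with a -39.3 kcal/mol reaction energy in electronic energy between the separate, relaxed molecules of the two sides at ωB97X-D/6-311+G(d,p)//B3LYP-D3(BJ)/def2-SVP in the gas phase. The list ends on a -38.4 kcal/mol reaction energy in electronic energy between the separate, relaxed molecules of the two sides at ωB97X-D/def2-TZVP//B3LYP-D3(BJ)/def2-SVP in the gas phase.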